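In `C[NH:6][N:2](O)[O:5][CH3:4]` the nitrogen N2 carries three neighbours apart from any lone pair: a hydroxyl group, the methoxy oxygen O5 and the amine nitrogen N6. O5 bears the methyl carbon C4, and N6 bears one hydrogen and a methyl group of its own. The products are `C[NH:6][CH3:4]` and `O[N:2]=[O:5]`. Reading one side against the other shows what has to happen. The methyl carbon C4 ends up on N6, so C4-N6 forms. It leaves its oxygen, so C4-O5 breaks. The two nitrogen atoms part, so N2-N6 breaks. O5 stays on N2, and N2-O5, drawn single in the reactant, rises to a double bond in the product. The hydroxyl group on N2 and the methyl group on N6 take no part in any of these changes. The atoms N2, O5, C4 and N6 are joined in a chain in the reactant, and at the saddle point the reacting atoms form a ring of four atoms, closed by the contact between C4 and N6. A methyl group thus passes from oxygen to nitrogen across the nitrogen N2 while the link between the two nitrogen atoms gives way. How high is the barrier of such a step, what is the energy of the products against the reactant, and how does each number depend on the level at which it is evaluated? The saddle point and the minima on both sides were optimised at one level, and every other level is a single point on those geometries. For the energies, the level is B3LYP-D3(BJ)/def2-SVP in the gas phase and the energies are given in electronic energy, unless something else is named; a barrier is counted from the minimum at the reactant end of the path. The climb to the saddle point comes out as a barrier in electronic energy above the minimum at the reactant end of the path at B3LYP-D3(BJ)/def2-SVP in the gas phase that comes to 53.0 kcal/mol. For the whole step the calculation finds a reaction energy in electronic energy between the minima at the two ends of the path at B3LYP-D3(BJ)/def2-SVP in the gas phase that comes to -24.6 kcal/mol. Next comes the same level with the dispersion term left out, which yields a barrier in electronic energy above the minimum at the reactant end of the path at B3LYP/def2-SVP//B3LYP-D3(BJ)/def2-SVP in the gas phase that comes to 53.9 kcal/mol. As for the part of that term, at B3LYP-D3(BJ)/def2-SVP, in electronic energy, the D3(BJ) dispersion term moves the barrier, counted from the minimum at the reactant end of the path, by 0.9 kcal/mol, which counts as about the same. The energy of the step is then a reaction energy in electronic energy between the minima at the two ends of the path at B3LYP/def2-SVP//B3LYP-D3(BJ)/def2-SVP in the gas phase that comes to -24.6 kcal/mol. The third level differs in both parts of its name, and its single points give a barrier in electronic energy above the minimum at the reactant end of the path at ωB97M-V/def2-TZVP//B3LYP-D3(BJ)/def2-SVP in the gas phase that comes to 60.4 kcal/mol. Here the step has a reaction energy in electronic energy between the minima at the two ends of the path at ωB97M-V/def2-TZVP//B3LYP-D3(BJ)/def2-SVP in the gas phase that comes to -22.3 kcal/mol. For the barrier, set against B3LYP-D3(BJ)/def2-SVP, ωB97M-V/def2-TZVP//B3LYP-D3(BJ)/def2-SVP raises the barrier, counted from the minimum at the reactant end of the path, by 7.4 kcal/mol, both in electronic energy in the gas phase.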